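To the forecaster the two structures, `[CH:5]#[N+:9][O-:8]` and `CC(=O)/[CH:1]=[CH:4]/[N:3](C)C`, would join in a single ring-closing addition across the carbon-carbon double bond. The product as drawn, `CC(=O)[C@@H:1]1[O:8][N:9]=[CH:5][C@H:4]1[N:3](C)C`, has a five-membered ring that holds one oxygen and one nitrogen, with the acetyl group and the dimethylamino group on neighbouring ring carbons. C5-C4 forms and O8-C1 forms. In the drawings C4-C1 drops to a single bond and C5-N9 drops from a triple to a double bond.

The forecaster reasoned that the dimethylamino group on C4 pushes electron density toward C1, and that the acetyl group on C1 pulls it. It thought that C1 would therefore be the richer carbon and that C4 would carry some positive character. The forecaster pictured C5 as the electrophilic end of the three-atom unit and O8 as its nucleophilic end. In the forecaster's view the given pairing of ends should be poorly suited to a charge-driven approach, so it expected the two new bonds to stand at similar lengths. The forecaster argued that this mismatch should add to the barrier, and that bending the three-atom unit at N9 should add a cost of its own. It expected the carbon-carbon bond to be somewhat the shorter of the two at the saddle point. The forecaster judged that both contacts would still be well short of their final values, and it concluded that the transition state would be central.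

Before any number the names need fixing: partner A is `[CH:5]#[N+:9][O-:8]`, which bears C5, O8 and N9, and partner B is `CC(=O)/[CH:1]=[CH:4]/[N:3](C)C`, which bears C1, N3 and C4. The geometry comes next. For the carbon-carbon contact the optimised saddle point has a C5-C4 distance of 2.05 Å at the transition state. On this length, the forecast of 2.20 Å for C5-C4 is 0.15 Å longer than the calculated value and counts as a hit. At the far end of the path the same pair of atoms shows a C5-C4 distance of 1.52 Å at the product end of the path. The carbon-oxygen contact is the other one to locate, and the saddle point shows an O8-C1 distance of 2.31 Å at the transition state. The forecast of 2.32 Å for O8-C1 is 0.01 Å longer than the calculated value and counts as a hit. In the closed ring the calculation finds an O8-C1 distance of 1.44 Å at the product end of the path.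

Lengths alone leave open how much bonding each contact carries. A word on definitions is needed here: the bond orders are of Wiberg's kind, in the IAO basis and the charges are IAO charges, at B3LYP-D3(BJ)/def2-SVP. By that count, the bond order of C5-C4 at the transition state, 0.41, is larger than that of O8-C1, 0.23. Set against the product values, C5-C4 has covered 42% of the way to its product bond order at the transition state, while O8-C1 has covered 25% of the way to its product bond order. The bonds inside the two partners respond as well: the saddle point has C5-N9 with a bond order of 2.06, C4-C1 with a bond order of 1.37 and N9-O8 with a bond order of 1.41. The bond outside the ring of five reacting atoms also takes part, as C4-N3 with a bond order of 1.14. For the pair of new bonds, on average the two forming bonds stand at 34% of their change in bond order. Where the saddle point lies along the path is then the question, and the blind forecast that the transition state would be central does not hold: this is an early transition state.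

The charge that passes between the partners can be stated directly: partner A has taken up 0.08 e of charge at the transition state.

The energies remain. As a convention for them, the level is ωB97M-V/def2-TZVP//B3LYP-D3(BJ)/def2-SVP in the gas phase and the energies are given in electronic energy, unless something else is named; a barrier is counted from the separated molecules. What it costs to bring each partner into its saddle-point shape is split as follows: the electronic distortion energy of partner A at B3LYP-D3(BJ)/def2-SVP in the gas phase, 26.0 kcal/mol, is larger than that of partner B, 9.2 kcal/mol. Against these costs stands an electronic interaction energy of -19.7 kcal/mol between the two distorted partners at the transition state at B3LYP-D3(BJ)/def2-SVP in the gas phase. A continuum of acetonitrile was also tried, and going from the gas phase to the SMD (solvation model based on density) continuum model of acetonitrile at B3LYP-D3(BJ)/def2-SVP, in electronic energy, raises the barrier, counted from the separated molecules, by 2.9 kcal/mol. The ring closure as a whole comes with a -35.8 kcal/mol reaction energy in electronic energy between the separate, relaxed molecules of the two sides at ωB97M-V/def2-TZVP//B3LYP-D3(BJ)/def2-SVP in the gas phase. The height of the saddle point depends on the functional chosen: with the saddle point and the minima on both sides kept as optimised at B3LYP-D3(BJ)/def2-SVP, the barrier in electronic energy above the separated molecules in the gas phase comes to 15.4 kcal/mol at B3LYP-D3(BJ)/def2-SVP, 23.1 kcal/mol at M06-2X/def2-TZVP, 15.5 kcal/mol at PBE0-D3(BJ)/def2-SVP, 22.2 kcal/mol at ωB97X-D/def2-TZVP and 20.0 kcal/mol at ωB97M-V/def2-TZVP. As to that final figure, the blind forecast of 13.0 kcal/mol for the barrier in electronic energy above the separated molecules at ωB97M-V/def2-TZVP//B3LYP-D3(BJ)/def2-SVP in the gas phase lies 7.0 kcal/mol under the calculated value.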